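Two bonds have to be made in `[CH2:1]=[N+:7]=[N-:4].COC[C:2](C)=[CH2:3]>>COC[C@:2]1(C)[N:4]=[N:7][CH2:1][CH2:3]1`: C1-C3 and N4-C2. As drawn, from left to right, this step is a 1,3-dipolar cycloaddition of a diazo compound to an alkene. Every heavy atom of the two starting molecules ends up in the one product.

Start with the diazo compound. `[CH2:1]=[N+:7]=[N-:4]` is diazomethane, a chain of three heavy atoms. C1 is a methylene carbon carrying two hydrogens, N7 is the middle nitrogen with the formal plus charge, and N4 is the end nitrogen with the formal minus charge. C1 and N4 are the two ends of that chain, and each of them picks up a new partner. C1 bears nothing but its hydrogens, and N4 bears no substituent at all.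

Now the alkene. `COC[C:2](C)=[CH2:3]` has its double bond between C2 and C3. C3 is a bare methylene end with two hydrogens. C2 is the substituted end: it carries a methyl group and a methoxymethyl group, and it has no hydrogen of its own. The ether oxygen of the methoxymethyl group stands two bonds away from C2, joined to it through a methylene carbon, and a methyl group caps that oxygen.

The ends pair up this way: C1 goes to the bare methylene end C3, and N4 goes to the substituted carbon C2. C1-C3 forms, a new carbon-carbon bond between two methylene carbons. N4-C2 forms, a new carbon-nitrogen bond to the carbon with both substituents. C3-C2 drops to a single bond, and C1-N7 drops to a single bond. N7-N4 is drawn double on both sides of the arrow, and the formal charges on N7 and N4 are gone in the product.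

The product `COC[C@:2]1(C)[N:4]=[N:7][CH2:1][CH2:3]1` is a five-membered ring. Walking round it, C2 is bonded to N4, N4 to N7, N7 to C1, C1 to C3, and C3 back to C2. The two nitrogens stand side by side, joined by a double bond. C2 is now a ring carbon with four different neighbours: N4, C3, the methyl group and the methoxymethyl group. The product is drawn with one configuration at that carbon.

At the saddle point, the reacting atoms C1, C3, C2, N4 and N7 form a ring of five atoms.

At B3LYP-D3(BJ)/def2-SVP in the gas phase: electronic energies, counted from the complex of the two partners; a bond's progress is the share made of its change in Wiberg bond order between the path's two ends. 17.4 kcal/mol is the barrier, -29.0 kcal/mol the reaction energy. The saddle point in numbers: C1-C3 2.23 Å (bond order 0.36) and N4-C2 2.33 Å (bond order 0.26). At the saddle point the two forming bonds have come 32% of their way on the mean; its class, 657 steps computed alike, has a median of 34%, with eight of ten from 27% to 39%: this step lies inside that span. Up to a reaction energy of -23.3 kcal/mol, their median, these steps make up the more downhill half, with saddle points at a median of 32%; the other half at 37%: in this class the bonds have come less far at the saddle points of the more downhill steps; this step is of the more downhill half. Three classes computed alike, in the order of their median reaction energies, each with that median and with the median of how far the bonds have come at its saddle points: a 1,3-dipolar cycloaddition of a nitrile ylide to an alkyne, 46 steps: -91.5 kcal/mol, 16%; this step's class, 657 steps: -23.3 kcal/mol, 34%; an ester pyrolysis (syn elimination of an acid from a carboxylic or carbonic ester), 54 steps: +9.6 kcal/mol, 53%. On a next step of this step's class allow for 7 points to either side of the class's median: eight of ten or more of its steps lie within that; less far the more downhill that next step is. At the more reliable ωB97M-V/def2-TZVP the median reaction energy for this step's class would be about -31 kcal/mol in place of -23.3 kcal/mol.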